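Notes to self on `CC[C:8](C(=O)OC)=[N+:2]=[N-:3].FC(F)(F)[C:4]#[CH:5]>>CC[C@:8]1(C(=O)OC)[N:2]=[N:3][CH:5]=[C:4]1C(F)(F)F`. Start with what sits where. In `CC[C:8](C(=O)OC)=[N+:2]=[N-:3]` the carbon C8 carries an ethyl group and a methyl ester group, and it is joined to N2, which is joined to the terminal N3. In `FC(F)(F)[C:4]#[CH:5]` the carbon C4 carries the trifluoromethyl group and C5 carries only a hydrogen. C8-C4 forms and N3-C5 forms, which gives the ring of `CC[C@:8]1(C(=O)OC)[N:2]=[N:3][CH:5]=[C:4]1C(F)(F)F`. The reacting atoms make a ring of five atoms at the saddle point, on the path where the ester carbonyl group is s-trans to the C8-N2 double bond.

What would one say without a computer? The forecaster reasoned that the ester group next to C8 should damp the reactivity of the diazo partner. It also expected a cost as C8 turns into a carbon with four substituents. The forecaster thought that alkynes would be somewhat slower than alkenes toward diazo compounds, and it expected a middling climb from these points. For the reaction energy the forecaster argued that trading pi bonds for two sigma bonds should release plenty of energy. It expected the non-aromatic ring and the ester's lost conjugation to take some of that back.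

Convention for everything below: unless something else is named, an energy here is an electronic energy at ωB97M-V/def2-TZVP on geometries from B3LYP-D3(BJ)/def2-SVP in the gas phase, and a barrier is counted from the separated molecules. For this saddle point I get a barrier in electronic energy above the separated molecules at ωB97M-V/def2-TZVP//B3LYP-D3(BJ)/def2-SVP in the gas phase that comes to 13.3 kcal/mol. On the height of the climb, the blind forecast of 21.0 kcal/mol for the barrier in electronic energy above the separated molecules at ωB97M-V/def2-TZVP//B3LYP-D3(BJ)/def2-SVP in the gas phase came out 7.7 kcal/mol too high. The overall change is a reaction energy in electronic energy between the separate, relaxed molecules of the two sides at ωB97M-V/def2-TZVP//B3LYP-D3(BJ)/def2-SVP in the gas phase that comes to -53.1 kcal/mol. The blind forecast of -36.0 kcal/mol for the reaction energy in electronic energy between the separate, relaxed molecules of the two sides at ωB97M-V/def2-TZVP//B3LYP-D3(BJ)/def2-SVP in the gas phase came out 17.1 kcal/mol too high.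

Now the starting point of the count. The two partners form a complex, and from there the same saddle point has a barrier in electronic energy above the complex of the two partners at ωB97M-V/def2-TZVP//B3LYP-D3(BJ)/def2-SVP in the gas phase that comes to 17.8 kcal/mol. At the geometry's own level, counted from the complex of the two partners the barrier in electronic energy at B3LYP-D3(BJ)/def2-SVP in the gas phase is 7.2 kcal/mol higher than counted from the separated molecules. One caution: in a basis of this size each partner borrows the other's basis functions once the two are close, which lowers the complex and the transition state by a few kcal/mol against the separated molecules (basis-set superposition).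

Then the level of theory, geometries untouched: with the saddle point and the minima on both sides kept as optimised at B3LYP-D3(BJ)/def2-SVP, the barrier in electronic energy above the separated molecules in the gas phase comes to 8.5 kcal/mol at B3LYP-D3(BJ)/def2-SVP, 15.6 kcal/mol at B3LYP/6-31G(d), 16.7 kcal/mol at ωB97X-D/def2-TZVP and 13.3 kcal/mol at ωB97M-V/def2-TZVP. As shifts: set against B3LYP-D3(BJ)/def2-SVP, B3LYP/6-31G(d)//B3LYP-D3(BJ)/def2-SVP raises the barrier, counted from the separated molecules, by 7.2 kcal/mol, both in electronic energy in the gas phase. Likewise, set against B3LYP-D3(BJ)/def2-SVP, ωB97X-D/def2-TZVP//B3LYP-D3(BJ)/def2-SVP raises the barrier, counted from the separated molecules, by 8.3 kcal/mol, both in electronic energy in the gas phase.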